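The question is how high the barrier is, and what the transition state looks like, for the step `COC(=O)c1ccc[c:8]([O:3]/[C:2](C)=[N:7]/C)c1>>COC(=O)c1ccc[c:8]([N:7](C)[C:2](C)=[O:3])c1`.

The forecaster could see the structures, the bonds that change, the level and the medium; it could see no number of the calculation. The structures show a benzene ring whose carbon C8 carries O3. O3 is joined to C2, and C2 carries a methyl group and a double bond to N7, which bears a second methyl group. An ester group stands on the ring, meta to C8. The step drawn here, read from left to right, is a Chapman rearrangement. C8-N7 forms and C8-O3 breaks, while O3-C2 rises to a double bond and C2-N7 drops to a single bond.

The forecaster reasoned that C8 would have to bridge O3 and N7, with partial bonds to both. The forecaster pictured N7 attacking C8 in a nucleophilic aromatic substitution, with O3 as the departing group. It expected the ring carbon to lose some of its ring character and the tight geometry to cost energy. The imine nitrogen was thought to be a weak nucleophile. The forecaster expected the ester group to help only inductively from its meta position. It judged that these costs would decide the barrier. The forecaster reasoned that a concerted migration would give partial bonds of similar length at C8. It expected the forming bond to come out slightly longer, with a larger nitrogen and an incomplete attack. The forecaster judged bond breaking and bond formation to be comparably advanced. It concluded that the transition state would lie centrally between reactant and product.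

The answer begins with the geometry. The optimised reactant has C8-O3 at 1.38 Å at the reactant end of the path. Next comes C8-O3 at 1.69 Å at the transition state. The forecast of 1.90 Å for C8-O3 came out 0.21 Å too long. For the forming bond, the path ends with C8-N7 at 1.42 Å at the product end of the path. The calculation places C8-N7 at 1.81 Å at the transition state. The forecast of 1.95 Å for C8-N7 came out 0.14 Å too long, which counts as a hit.

Now the height of the climb. Energies are given in electronic energy with zero-point energy at ωB97M-V/def2-TZVP//B3LYP-D3(BJ)/def2-SVP in the gas phase, unless something else is named, and a barrier is counted from the minimum at the reactant end of the path. The path runs in one stage. With the saddle point and the minima on both sides kept as optimised at B3LYP-D3(BJ)/def2-SVP, the barrier in electronic energy with zero-point energy above the minimum at the reactant end of the path in the gas phase comes to 38.5 kcal/mol at B3LYP-D3(BJ)/def2-SVP, 38.9 kcal/mol at B3LYP/6-31G(d), 38.7 kcal/mol at ωB97X-D/6-311+G(d,p), 39.0 kcal/mol at ωB97X-D/def2-SVP and 38.8 kcal/mol at ωB97M-V/def2-TZVP. The blind forecast of 38.0 kcal/mol for the barrier in electronic energy with zero-point energy above the minimum at the reactant end of the path at ωB97M-V/def2-TZVP//B3LYP-D3(BJ)/def2-SVP in the gas phase came out 0.8 kcal/mol too low, which counts as a hit.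

A further comparison concerns the medium. Going from the gas phase to the SMD (solvation model based on density) continuum model of toluene at B3LYP-D3(BJ)/def2-SVP, in electronic energy, lowers the barrier, counted from the reactant at its lowest located minimum, by 1.9 kcal/mol. Going from the gas phase to the SMD (solvation model based on density) continuum model of acetonitrile at B3LYP-D3(BJ)/def2-SVP, in electronic energy, lowers the barrier, counted from the reactant at its lowest located minimum, by 3.2 kcal/mol. The overall step comes to a reaction energy of -17.0 kcal/mol in electronic energy with zero-point energy between the minima at the two ends of the path at ωB97M-V/def2-TZVP//B3LYP-D3(BJ)/def2-SVP in the gas phase.

The last part of the question is the look of the transition state. Charges are IAO charges and bond orders are Wiberg bond orders in the IAO basis, at B3LYP-D3(BJ)/def2-SVP. The bonds at C8 show C8-N7 with a bond order of 0.52 at the transition state and C8-O3 with a bond order of 0.58. The bonds at C2 show O3-C2 with a bond order of 1.26 and C2-N7 with a bond order of 1.56. The calculation sets a charge of -0.32 e on N7 at the reactant end of the path beside a charge of -0.22 e on N7 at the transition state. At the other end of the migration, a charge of -0.33 e on O3 at the reactant end of the path stands beside a charge of -0.39 e on O3 at the transition state.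

How far have the bonds come? C8-N7 stands at 50% of its change in bond order, and C8-O3 stands at 41% of its change in bond order. The two forming and breaking bonds have made 45% of their change in bond order on average. The blind forecast that the transition state would be central holds: the transition state is central.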